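In `Clc1ccc([CH:6]=[N+:5]=[N-:4])cc1.C[C:8]#[C:1]Br>>C[C:8]1=[C:1](Br)[C@@H:6](c2ccc(Cl)cc2)[N:5]=[N:4]1`, two bonds have to be made, C6-C1 and N4-C8, and no bond has to be broken outright. The diazo compound `[N-:4]=[N+:5]=[CH:6]c1ccc(Cl)cc1` carries an open chain of C6, N5 and N4, drawn with a double bond C6-N5, a double bond N4-N5, a formal positive charge on N5 and a formal negative charge on N4. C6 also holds one hydrogen and the para-chlorophenyl group. The alkyne `C[C:8]#[C:1]Br` has C1 and C8 joined by a triple bond; C1 bears the bromine and C8 the methyl group. The two ends of the diazo chain, C6 and N4, are the atoms that take up new neighbours: C6 binds C1, and N4 binds C8. N5 gains no new neighbour. C6 therefore comes to stand beside the carbon that bears the bromine, and N4 beside the carbon that bears the methyl group. Counted by neighbours, C6 goes from three to four, C1 and C8 each from two to three, and N4 from one to two. C6-N5 drops to a single bond, and C1-C8 drops to a double bond. N4-N5 is drawn as a double bond on both sides of the arrow. The formal charges on N5 and N4 are absent from the product `C[C:8]1=[C:1](Br)[C@@H:6](c2ccc(Cl)cc2)[N:5]=[N:4]1`, whose ring runs from C8 through C1, C6, N5 and N4 and back to C8. C6 is drawn there with a defined configuration. The chlorine, the bromine and the methyl group keep their places, and all these changes belong to the same step. How high is the barrier of this step?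

Energies are electronic, at B3LYP-D3(BJ)/def2-SVP; the barrier is counted from the complex of the two partners; each number in a solvent rests on single points at the gas-phase geometries and is set against the gas phase; 0.5 kcal/mol or less counts as about the same. At the saddle point of this step the reacting atoms form a ring of five atoms. The calculation gives the step a barrier of 18.6 kcal/mol in the gas phase. Acetonitrile raises the barrier by 0.4 kcal/mol in the conductor-like model and lowers it by 0.2 kcal/mol in SMD: both count as about the same as in the gas phase. Toluene raises the barrier by 0.2 kcal/mol in the conductor-like model and lowers it by 0.3 kcal/mol in SMD: both count as about the same as in the gas phase. In the conductor-like model the barrier comes out about the same in acetonitrile and in toluene: 0.2 kcal/mol apart. By charge is meant the IAO charge. The labelled atoms are C6, N5 and N4 of the diazo chain and C1 and C8 of the alkyne, and at them C6-C1 and N4-C8 form, C6-N5 drops to a single bond and C1-C8 drops to a double bond. The labelled atoms bear 0.19 e less charge, whatever its sign, at the transition state than at the reactant end of the path. Of every 100 steps computed alike whose labelled atoms bear over 0.10 e less charge, signs aside, at the transition state, acetonitrile in the conductor-like model lowers the barrier in 31, leaves it about the same in 36 and raises it in 33: this step is one of the 36 with about the same barrier; in SMD acetonitrile leaves this step's barrier about the same.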